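`C[CH:6]=[N+:9]=[N-:3].CCO[C:7]#[CH:4]`

Which groups stand on the reacting atoms? A methyl group stands on C6 of the diazo compound `C[CH:6]=[N+:9]=[N-:3]`, and an ethoxy group stands on C7 of the alkyne `CCO[C:7]#[CH:4]`, whose other end, C4, carries a hydrogen. The product side is one molecule, `CCO[C:7]1=[CH:4][C@@H:6](C)[N:9]=[N:3]1`.

As drawn, from left to right, this step is a 1,3-dipolar cycloaddition of a diazo compound to an alkyne.

Which bonds are new on the product side? Two bonds form. C6-C4 joins the diazo carbon to the hydrogen-bearing end of the alkyne, and N3-C7 joins the terminal nitrogen to the alkyne carbon with the ethoxy group. The product holds a ring of five atoms: three carbons and two nitrogens.

Which bonds are gone? No link between two atoms is lost outright. C6-N9 drops to a single bond, and C4-C7, drawn triple on the left, is drawn double on the right.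

What else differs at the reacting atoms? The positive formal charge on N9 and the negative one on N3 are absent from the product. C6 is a stereocentre in the product, drawn with one configuration.

Both reaction energies are differences between the separate, relaxed molecules of the two sides, product side less reactant side; throughout this class two molecules become one; geometries, harmonic frequencies and energies are all computed at B3LYP-D3(BJ)/def2-SVP in the gas phase.

This step's reaction energy is -65.3 kcal/mol in electronic energy and -60.1 kcal/mol with zero-point energy: a correction of +5.2 kcal/mol.

The correction is a change in zero-point energy, the energy that every vibration keeps even at absolute zero: two molecules end as one, so free motion has turned into further vibrations, and the product side holds more zero-point energy.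

Class aside, over 22,029 computed steps in which two molecules become one, none larger than 28 non-hydrogen atoms, the median of the corrections is +4.5 kcal/mol and four in five fall between +3.4 kcal/mol and +5.6 kcal/mol; without a class to go by, the estimate is the electronic reaction energy plus 4.5 kcal/mol, give or take 1.1 kcal/mol. That margin comes from the classes counted, most of them cycloadditions, and holds less often outside them.

In this class by itself 479 steps are counted: a median correction of +4.5 kcal/mol, with four in five from +3.7 kcal/mol to +5.4 kcal/mol; the step told here stands inside that range.

The reaction energy with zero-point energy of a further step of this class is estimated by its electronic reaction energy plus 4.5 kcal/mol, the margin being 0.9 kcal/mol (how far that range reaches from its median); such a margin covers the correction alone and says nothing of how accurate either reaction energy is.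

Worked on this step, the rule by the count of molecules gives -60.8 kcal/mol; computed: -60.1 kcal/mol; 0.7 kcal/mol apart, inside the count's margin of 1.1 kcal/mol.

The class's rule, worked likewise: -65.3 kcal/mol plus 4.5 kcal/mol gives -60.8 kcal/mol, 0.7 kcal/mol from the computed -60.1 kcal/mol, inside the class's margin of 0.9 kcal/mol; on this step neither rule is the closer.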